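Six atoms make up the ring in which the bonds change, four from the diene and two from the carbonyl group of the aldehyde, as drawn for the 4-bromophenyl member: `FC(F)(F)/[CH:7]=[CH:5]/[CH:4]=[CH2:8].Brc1ccc(C[CH:9]=[O:2])cc1>>FC(F)(F)[C@@H:7]1[CH:5]=[CH:4][CH2:8][C@@H:9](Cc2ccc(Br)cc2)[O:2]1`. C8-C9 forms and C7-O2 forms, joining the two end carbons of the diene `[CH2:8]=[CH:4]/[CH:5]=[CH:7]/C(F)(F)F` to the aldehyde `[O:2]=[CH:9]Cc1ccc(Br)cc1`. C9-O2 drops to a single bond. C8-C4 drops to a single bond, C5-C7 drops to a single bond, and C4-C5 rises to a double bond. The product `FC(F)(F)[C@@H:7]1[CH:5]=[CH:4][CH2:8][C@@H:9](Cc2ccc(Br)cc2)[O:2]1` is a six-membered ring holding O2, with the trifluoromethyl group on C7.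

All six members share this diene and differ in the aldehyde alone. The change sits on the carbon bonded to C9, outside the ring of reacting atoms. In the fluoro member `O=CCF` that carbon bears one fluorine atom directly. The five others carry a six-membered ring there. Four of these rings are all-carbon and bear halogen: one bromine in the 4-bromophenyl member, one fluorine in the 4-fluorophenyl member `O=CCc1ccc(F)cc1`, two fluorines in the 3,5-difluorophenyl member `O=CCc1cc(F)cc(F)c1` and five in the pentafluorophenyl member `O=CCc1c(F)c(F)c(F)c(F)c1F`. The 3-pyridyl member `O=CCc1cccnc1` has a nitrogen atom in its ring and no halogen.

How high is the barrier for each member, and which other quantity changes from member to member along with it?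

Unless something else is named, an energy here is an electronic energy at ωB97M-V/def2-TZVP on geometries from B3LYP-D3(BJ)/def2-SVP in the gas phase and a barrier is counted from the separated molecules. The members are compared by their exo transition states, and the endo ones are left out. Set side by side in pairs, the barrier in electronic energy above the separated molecules at ωB97M-V/def2-TZVP//B3LYP-D3(BJ)/def2-SVP in the gas phase for the 4-bromophenyl member, 25.2 kcal/mol, and that for the fluoro member, 26.0 kcal/mol, are about the same. In the next pair, the barrier in electronic energy above the separated molecules at ωB97M-V/def2-TZVP//B3LYP-D3(BJ)/def2-SVP in the gas phase for the pentafluorophenyl member, 26.7 kcal/mol, is higher than that for the 3-pyridyl member, 25.3 kcal/mol. For the remaining two, the barrier in electronic energy above the separated molecules at ωB97M-V/def2-TZVP//B3LYP-D3(BJ)/def2-SVP in the gas phase for the 4-fluorophenyl member, 25.6 kcal/mol, and that for the 3,5-difluorophenyl member, 25.4 kcal/mol, are about the same. The six barriers span a range of 1.5 kcal/mol between the lowest and the highest value of the barrier in electronic energy above the separated molecules at ωB97M-V/def2-TZVP//B3LYP-D3(BJ)/def2-SVP in the gas phase in the series.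

How far have the bonds come at the saddle point? For this question, the bond orders are of Wiberg's kind, in the IAO basis, at B3LYP-D3(BJ)/def2-SVP. The transition state is central in all six members. The two forming bonds have made 41% of their change in bond order on average at the transition state of the fluoro member, and the two forming bonds have made 42% of their change in bond order on average at the transition state of the pentafluorophenyl member. The optimised structures of these two have lengths of 2.05 Å for C8-C9 and 2.03 Å for C7-O2 at the transition state of the fluoro member and lengths of 2.06 Å for C8-C9 and 2.00 Å for C7-O2 at the transition state of the pentafluorophenyl member.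

How evenly do the two new bonds change? The calculation gives a synchronicity of 0.86 at the transition state of the fluoro member, a synchronicity of 0.87 at the transition state of the 4-bromophenyl member and a synchronicity of 0.88 at the transition state of the 4-fluorophenyl member. The other three members have a synchronicity of 0.87 at the transition state of the 3,5-difluorophenyl member, a synchronicity of 0.87 at the transition state of the 3-pyridyl member and a synchronicity of 0.89 at the transition state of the pentafluorophenyl member.

Now the reaction energies. The two members with one halogen on the ring have a reaction energy of -29.6 kcal/mol in electronic energy between the separate, relaxed molecules of the two sides at ωB97M-V/def2-TZVP//B3LYP-D3(BJ)/def2-SVP in the gas phase for the 4-bromophenyl member and a reaction energy of -29.1 kcal/mol in electronic energy between the separate, relaxed molecules of the two sides at ωB97M-V/def2-TZVP//B3LYP-D3(BJ)/def2-SVP in the gas phase for the 4-fluorophenyl member. The two with several fluorines on the ring have a reaction energy of -29.8 kcal/mol in electronic energy between the separate, relaxed molecules of the two sides at ωB97M-V/def2-TZVP//B3LYP-D3(BJ)/def2-SVP in the gas phase for the 3,5-difluorophenyl member and a reaction energy of -30.1 kcal/mol in electronic energy between the separate, relaxed molecules of the two sides at ωB97M-V/def2-TZVP//B3LYP-D3(BJ)/def2-SVP in the gas phase for the pentafluorophenyl member. The remaining pair has a reaction energy of -29.7 kcal/mol in electronic energy between the separate, relaxed molecules of the two sides at ωB97M-V/def2-TZVP//B3LYP-D3(BJ)/def2-SVP in the gas phase for the 3-pyridyl member and a reaction energy of -30.3 kcal/mol in electronic energy between the separate, relaxed molecules of the two sides at ωB97M-V/def2-TZVP//B3LYP-D3(BJ)/def2-SVP in the gas phase for the fluoro member.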